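`[H]/N=[CH:1]/[CH3:9].C=C[N:3]=[CH2:8]`

The ring of atoms in which the bonds change has six members at the saddle point, and it runs C9, H9, C8, N3, H1, C1 in the reaction `[H]/N=[CH:1]/[CH3:9].C=C[N:3]=[CH2:8]>>N=[C:1]=[CH2:9].C=C[NH:3][CH3:8]`. What changes in this step is this: a carbon-hydrogen bond forms, a hydrogen-nitrogen bond forms, two carbon-hydrogen bonds break, a carbon-carbon single bond becomes a double bond and a carbon-nitrogen double bond becomes a single bond; the class of this step holds steps that start from two molecules, taken from a public data set and computed anew, that share one pattern of such changes with it. For the class it counts which bonds change and which of them share an atom, nothing else in the molecules; no member has more than 9 non-hydrogen atoms. One molecule is an imine: C1 is double-bonded to a nitrogen that bears one hydrogen, and C1 also carries H1 and the methyl carbon C9, one of whose three hydrogens is H9. The other is a vinyl imine: N3 carries the vinyl group and is double-bonded to C8, a terminal methylene carbon. Two hydrogens pass from the imine to the vinyl imine. On one side of the ring, C9-H9 breaks and H9-C8 forms. On the other side, C1-H1 breaks and H1-N3 forms. C9-C1 rises to a double bond, and C8-N3 drops to a single bond. The imine becomes a ketenimine, in which C1 bears no hydrogen and has double bonds to both its nitrogen and C9, and C9 now bears two hydrogens. The vinyl imine becomes a secondary amine, in which N3 now bears the former H1 and C8 is a methyl carbon. One level throughout, B3LYP-D3(BJ)/def2-SVP, gas phase, geometries and harmonic frequencies included; in this class two molecules meet at the saddle point; each barrier is taken from the separated molecules. The energy that vibrations keep at absolute zero, the zero-point energy, differs between starting point and saddle point: that difference is added to the electronic barrier. For this step the calculation gives 51.2 kcal/mol in electronic energy and 48.5 kcal/mol with zero-point energy: its correction is -2.7 kcal/mol. Counted over 43 of the class's steps, the correction has a median of -3.1 kcal/mol; the middle four fifths reach from -3.8 kcal/mol to -2.5 kcal/mol; the step told here lies inside that range. With only the electronic barrier of a further step in hand: take off 3.1 kcal/mol, keep 0.7 kcal/mol as margin; at least four of five counted steps lay inside. 51.2 kcal/mol less 3.1 kcal/mol leaves 48.1 kcal/mol; computed: 48.5 kcal/mol; the gap, 0.4 kcal/mol, lies inside the margin. B3LYP-D3(BJ)/def2-SVP puts this step's electronic barrier too low: on the same geometries ωB97M-V/def2-TZVP gives 63.8 kcal/mol.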